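Bonds to make and break, with the labels of `CC[C:6]#[N+:8][CH2-:2].C1C[C:4](=[O:5])C1>>CC[C:6]1=[N:8][CH2:2][O:5][C:4]12CCC2`: nothing is drawn as broken outright, C6-C4 and C2-O5 are the two new bonds, and C4-O5 drops to a single bond.

The step drawn here, read from left to right, is a 1,3-dipolar cycloaddition of a nitrile ylide to a carbonyl group.

The ylide, `CC[C:6]#[N+:8][CH2-:2]`, is an open chain of three reacting atoms: C6, N8 and C2. C6 carries an ethyl group and a triple bond to N8. N8 bears a formal plus charge, and C2 is a methylene end with a formal minus charge. The partner, `C1C[C:4](=[O:5])C1`, is cyclobutanone, a four-membered carbon ring in which C4 is the carbonyl carbon and O5 its oxygen. The product, `CC[C:6]1=[N:8][CH2:2][O:5][C:4]12CCC2`, is one neutral molecule with no formal charges. Each end of the ylide chain takes one atom of the carbonyl group: C6 takes the carbon, and C2 takes the oxygen. The atoms C6, N8, C2, O5 and C4 now make up a five-membered ring with oxygen and nitrogen in it. Between C6 and N8 the drawing has a double bond on the product side, where the reactant side has a triple bond. C4 is now a spiro centre, the one atom shared by the new ring and the four-membered ring.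

Throughout this class two molecules become one; each reaction energy is the difference between the separate, relaxed molecules of the two sides: what the product side has, less what the reactant side has; energies, geometries and harmonic frequencies alike come from B3LYP-D3(BJ)/def2-SVP, gas phase. This step's reaction energy: -54.5 kcal/mol in electronic energy, -48.4 kcal/mol with zero-point energy; the correction is +6.1 kcal/mol. Joining two molecules into one turns part of their free motion into vibrations; each vibration holds zero-point energy even at absolute zero, and the product side carries more of that energy. Whatever the class, over 22,029 computed steps in which two molecules become one, the largest with 28 non-hydrogen atoms, the corrections centre on a median of +4.5 kcal/mol, with four in five between +3.4 kcal/mol and +5.6 kcal/mol; without a class to go by, the estimate is the electronic reaction energy plus 4.5 kcal/mol, give or take 1.1 kcal/mol. That margin comes from the classes counted, most of them cycloadditions, and holds less often outside them. In this class by itself 51 steps are counted: a median correction of +6.0 kcal/mol, with four in five from +5.6 kcal/mol to +6.6 kcal/mol; this step's own correction lies inside that range. On a further step of the class the estimate of the reaction energy with zero-point energy is its electronic reaction energy plus 6.0 kcal/mol, give or take 0.6 kcal/mol, as far as that range reaches from the median; the two margins come from how far the corrections scatter; the error of the level itself is in neither. For this step the count of molecules alone leads to -50.0 kcal/mol, the calculation to -48.4 kcal/mol: a gap of 1.6 kcal/mol, outside the count's margin of 1.1 kcal/mol. The class's rule yields -54.5 kcal/mol plus 6.0 kcal/mol, that is -48.5 kcal/mol, and leaves 0.1 kcal/mol to the computed -48.4 kcal/mol: inside the class's margin of 0.6 kcal/mol; on this step the class's rule is the closer of the two.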